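`[CH2:4]=[N+:8]=[N-:7].c1coc([C:1]#[CH:3])n1>>c1coc([C:1]2=[CH:3][N:7]=[N:8][CH2:4]2)n1`

`[CH2:4]=[N+:8]=[N-:7].Fc1cc(F)cc([C:1]#[CH:3])c1>>Fc1cc(F)cc([C:1]2=[CH:3][N:7]=[N:8][CH2:4]2)c1`

Read from left to right, both reactions drawn here are of one class: each is a 1,3-dipolar cycloaddition of a diazo compound to an alkyne.

The single change between the two structures is the group on C1. The oxazol-2-yl member has an oxazol-2-yl group there, a five-membered ring of three carbons, one oxygen and one nitrogen, joined to C1 through the ring carbon between oxygen and nitrogen. The 3,5-difluorophenyl member has a 3,5-difluorophenyl group there, a benzene ring with fluorine on both positions meta to the link to C1. In each member the group sits directly on C1, an atom that gains a bond. Each alkyne is terminal: C1-C3 is a triple bond, and C3 carries a hydrogen. Both members share the other partner, diazomethane, with the methylene carbon C4 bound to N8 and N8 bound to the terminal N7; N8 carries the formal plus charge and N7 the formal minus. In both reactions C4-C1 forms and N7-C3 forms, C4-N8 drops to a single bond and C1-C3 drops to a double bond. No bond breaks as drawn. Each product is a five-membered ring of C1, C3, N7, N8 and C4, with a nitrogen-nitrogen double bond, C4 as a ring methylene and the varied group on C1.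

Either member's barrier starts from the separated molecules; which barrier is the lower is said only for gaps over 1.0 kcal/mol; the geometries come from B3LYP-D3(BJ)/def2-SVP for both levels; all barriers here are electronic energies in the gas phase.

At B3LYP-D3(BJ)/def2-SVP, the oxazol-2-yl member has a barrier of 8.0 kcal/mol and the 3,5-difluorophenyl member one of 14.0 kcal/mol; the oxazol-2-yl member's is the lower by 6.0 kcal/mol.

The oxazol-2-yl member comes to a barrier of 11.1 kcal/mol at ωB97M-V/def2-TZVP, the 3,5-difluorophenyl member to one of 16.8 kcal/mol; between the two lies a gap of 5.7 kcal/mol, the oxazol-2-yl member being the lower.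

Going from B3LYP-D3(BJ)/def2-SVP to ωB97M-V/def2-TZVP, the barrier of the oxazol-2-yl member moves by +3.1 kcal/mol, that of the 3,5-difluorophenyl member by +2.8 kcal/mol; with its sign, as the 3,5-difluorophenyl member's barrier less the oxazol-2-yl member's, the gap reads +6.0 kcal/mol and then +5.7 kcal/mol: a move of 0.3 kcal/mol.

For the 327 pairs counted in this class, which 313 reactions make up, 3.5 kcal/mol is the median size of a barrier's move and 0.4 kcal/mol that of a gap's; eight of ten gaps move by 1.1 kcal/mol or less; the order that is called at B3LYP-D3(BJ)/def2-SVP, in 226 pairs, stands at ωB97M-V/def2-TZVP in 209, is turned round in 4 and is too close to call in 13; this pair is among those counted.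

When a further pair of the class is taken up, the gap at ωB97M-V/def2-TZVP is estimated as the gap at B3LYP-D3(BJ)/def2-SVP, plus or minus 1.1 kcal/mol in eight cases of ten; against a gap's 0.4 kcal/mol, a barrier's own median move is 3.5 kcal/mol: twice as much or more; what is counted is what the change of level does to a pair's gap, not the error of either level.

Here the gap moves by 0.3 kcal/mol, which is within the allowance of 1.1 kcal/mol; the oxazol-2-yl member has the lower barrier at B3LYP-D3(BJ)/def2-SVP and at ωB97M-V/def2-TZVP alike: the order holds.

How often such an estimate holds was counted on some computed cases of the class; for further cases it may hold less often.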